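I start with what is drawn: `Cl[C:2]1=[CH:4]C[CH:6]=[CH:9]1.N#Cc1cccc([CH:3]=[O:1])c1>>N#Cc1cccc([C@H:3]2[C@H:4]3C[C@H:6]([CH:9]=[C:2]3Cl)[O:1]2)c1`. Chlorine sits on C2, and C2 is doubly bonded to C4. C6 is doubly bonded to C9, and a methylene group links C4 and C6 in a five-membered ring. On the other molecule, C3 carries a hydrogen, a double bond to O1 and a benzene ring. That ring has a cyano group meta to C3.

Two bonds must form: C4-C3 and C6-O1. C3-O1, C4-C2 and C9-C6 each drop to a single bond, and C2-C9 rises to a double bond. As drawn, from left to right, this step is a hetero-Diels-Alder reaction of a diene with a heterodienophile.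

How high should this be? The forecaster reasoned that the strong carbon-oxygen double bond would make the carbonyl a poor partner for a simple diene. The forecaster expected the cyano group to lower the carbonyl's accepting orbital and trim the barrier. It thought the chlorine would have a small, slightly unfavorable effect on the diene. It reasoned that the ring would already hold the diene in its reactive shape and keep the penalty of bond formation low. The forecaster reasoned that turning two pi bonds into two sigma bonds would release energy. It expected the strong carbonyl bond and the lost conjugation with the benzene ring to keep that gain moderate.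

Now I fix my terms. The setting, unless another is named: electronic energy, ωB97M-V/def2-TZVP//B3LYP-D3(BJ)/def2-SVP, the gas phase, with a barrier measured from the separated molecules. The path computed for this step runs through the exo saddle point, though the endo one is lower in energy.

The calculation places the saddle point at a barrier of 18.6 kcal/mol above the separated molecules, in electronic energy at ωB97M-V/def2-TZVP//B3LYP-D3(BJ)/def2-SVP in the gas phase. The blind forecast of 25.0 kcal/mol for the barrier in electronic energy above the separated molecules at ωB97M-V/def2-TZVP//B3LYP-D3(BJ)/def2-SVP in the gas phase proved 6.4 kcal/mol too high.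

I take one kind of energy at a time. Zero-point energy brings me to a barrier of 20.5 kcal/mol above the separated molecules, in electronic energy with zero-point energy at ωB97M-V/def2-TZVP//B3LYP-D3(BJ)/def2-SVP in the gas phase. The enthalpy of activation is the heat taken up in going from the reactants to the saddle point at constant pressure. I now write a barrier of 19.8 kcal/mol above the separated molecules, in enthalpy at ωB97M-V/def2-TZVP//B3LYP-D3(BJ)/def2-SVP in the gas phase. Free energy comes next, with a barrier of 33.9 kcal/mol above the separated molecules, in free energy (harmonic, 1 atm) at ωB97M-V/def2-TZVP//B3LYP-D3(BJ)/def2-SVP in the gas phase. Treating the low modes gives a barrier of 34.8 kcal/mol above the separated molecules, in free energy (low modes after Grimme, 1 atm) at ωB97M-V/def2-TZVP//B3LYP-D3(BJ)/def2-SVP in the gas phase. I switch the standard state and reach a barrier of 32.0 kcal/mol above the separated molecules, in free energy (harmonic, 1 M) at ωB97M-V/def2-TZVP//B3LYP-D3(BJ)/def2-SVP in the gas phase. With both changes I arrive at a barrier of 33.0 kcal/mol above the separated molecules, in free energy (low modes after Grimme, 1 M) at ωB97M-V/def2-TZVP//B3LYP-D3(BJ)/def2-SVP in the gas phase.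

Now I keep the geometries and change the level. With the saddle point and the minima on both sides kept as optimised at B3LYP-D3(BJ)/def2-SVP, the barrier in electronic energy above the separated molecules in the gas phase comes to 15.3 kcal/mol at B3LYP-D3(BJ)/def2-SVP, 18.1 kcal/mol at M06-2X/6-311+G(d,p), 16.4 kcal/mol at M06-2X/6-31G(d), 11.9 kcal/mol at PBE0-D3(BJ)/def2-SVP and 18.6 kcal/mol at ωB97M-V/def2-TZVP.

I compare each with the geometry's own level. To begin, from B3LYP-D3(BJ)/def2-SVP to M06-2X/6-31G(d)//B3LYP-D3(BJ)/def2-SVP the barrier, counted from the separated molecules, rises by 1.1 kcal/mol; both barriers are in electronic energy in the gas phase. Next, from B3LYP-D3(BJ)/def2-SVP to M06-2X/6-311+G(d,p)//B3LYP-D3(BJ)/def2-SVP the barrier, counted from the separated molecules, rises by 2.8 kcal/mol; both barriers are in electronic energy in the gas phase. Then the third comparison: from B3LYP-D3(BJ)/def2-SVP to PBE0-D3(BJ)/def2-SVP//B3LYP-D3(BJ)/def2-SVP the barrier, counted from the separated molecules, falls by 3.4 kcal/mol; both barriers are in electronic energy in the gas phase.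

Where does the step lead? The geometry's own level gives a reaction energy of 0.6 kcal/mol between the minima at the two ends of the path, in electronic energy at B3LYP-D3(BJ)/def2-SVP in the gas phase. The path's ends show a reaction energy of -5.1 kcal/mol between the minima at the two ends of the path, in electronic energy at ωB97M-V/def2-TZVP//B3LYP-D3(BJ)/def2-SVP in the gas phase. The free molecules give a reaction energy of -11.4 kcal/mol between the separate, relaxed molecules of the two sides, in electronic energy at ωB97M-V/def2-TZVP//B3LYP-D3(BJ)/def2-SVP in the gas phase. The blind forecast of -11.0 kcal/mol for the reaction energy in electronic energy between the separate, relaxed molecules of the two sides at ωB97M-V/def2-TZVP//B3LYP-D3(BJ)/def2-SVP in the gas phase proved 0.4 kcal/mol too high, which counts as a hit.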